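How do I read this step from its structures, and what margin do I keep on a further step of its class?

Start with the groups at the reacting atoms in the drawing, `[CH:2]#[N+:1][S-:5].C[C:6]1=[CH:3]CCCC1=O>>C[C@@:6]12C(=O)CCC[C@@H:3]1[CH:2]=[N:1][S:5]2`: C6 carries a methyl group and stands next to the ketone carbon, C3 carries one hydrogen and a ring methylene, and C2 carries one hydrogen. The step drawn here, read from left to right, is a 1,3-dipolar cycloaddition of a nitrile sulfide to an alkene. In the nitrile sulfide, C2 is triply bonded to N1 and N1 is singly bonded to S5, with a formal positive charge on N1 and a formal negative charge on S5. The other molecule is a cyclic ketone, a six-membered carbon ring with a double bond between C3 and C6. The right side is one molecule, a bicycle with no formal charges. Two bonds form: C2-C3 and S5-C6. The new ring is five-membered and shares an edge with the old six-membered ring. Its atoms run S5, N1, C2, C3, C6. No bond breaks outright: C3-C6 drops to a single bond, and C2-N1, triple on the left, is double on the right. C6 now holds S5 beside its methyl group and the ketone carbon, and C3 holds C2 beside its hydrogen.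

Electronic energies in the gas phase are used throughout; a reaction energy is the difference between the separate, relaxed molecules of the two sides; both levels are run on one set of geometries, from B3LYP-D3(BJ)/def2-SVP. At B3LYP-D3(BJ)/def2-SVP this step's reaction energy is -40.8 kcal/mol; at ωB97M-V/def2-TZVP it is -48.0 kcal/mol; the shift is -7.2 kcal/mol. In this class, with 792 steps counted, the same change of level shifts the reaction energy by -7.6 kcal/mol in the median, by -9.4 kcal/mol to -6.3 kcal/mol in eight of ten; this step, one of those counted, lies inside that span. With a further step of this class in hand, take 7.6 kcal/mol off the value at B3LYP-D3(BJ)/def2-SVP, and the result estimates its reaction energy at ωB97M-V/def2-TZVP; the margin is 1.8 kcal/mol, as far as that span reaches from the median; the margin tells how well the one level can stand in for the other in this class, not how accurate either is. On this step: -40.8 kcal/mol less 7.6 kcal/mol gives -48.4 kcal/mol, against -48.0 kcal/mol at ωB97M-V/def2-TZVP; 0.4 kcal/mol apart, inside the margin.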